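I start from the drawing: `C/[C:5](N)=[C:1](\C)[CH:6](C)[OH:3]>>C[C:5](N)([OH:3])/[C:1](C)=[CH:6]/C`.

The forecaster thought of a hydroxyl group shifting across a chain of three carbons.

I read the atoms myself before I go on. C5 carries the amino group and a methyl group. C1 carries a methyl group and sits between C5 and C6. C6 carries a methyl group and, on the left of the arrow, the hydroxyl oxygen O3. On the right O3 stands on C5, beside the amino group. So C5-O3 forms and C6-O3 breaks. C1-C5 drops to a single bond. C6-C1 rises to a double bond.

Back to the forecast. The forecaster pictured a ring of four atoms at the saddle point, with O3 bridging C5 and C6. It judged that a shift through four centres would be unfavourable. The forecaster reasoned that the oxygen would pull electron density off C6 as it left. It thought the amino group on C5 would help, with the nitrogen lone pair feeding into C5. C5 would then be the natural end for the incoming oxygen. The forecaster assumed that nothing around the molecule would stabilise the separating charges, and it guessed a figure for the barrier on those terms. The forecaster judged that the step would be roughly thermoneutral, so the saddle point should sit near the middle of the path. The forecaster expected the two carbon-oxygen distances at the saddle point to be alike. It reasoned that C5-O3 would be a little the longer because the amino group would let C5 take the oxygen from farther away.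

That is the forecast. Now the calculation, one item at a time.

At the transition state the reacting atoms form a ring of four atoms. The saddle point has a single imaginary frequency of 427i cm-1.

I take the breaking bond now. I begin with a C6-O3 distance of 1.45 Å at the reactant end of the path. Then comes a C6-O3 distance of 2.21 Å at the transition state. The forecast of 2.00 Å for C6-O3 was 0.21 Å too short.

Next, the bond being made. The path closes on a C5-O3 distance of 1.43 Å at the product end of the path. Back at the saddle point stands a C5-O3 distance of 2.32 Å at the transition state. The forecast of 2.10 Å for C5-O3 was 0.22 Å too short.

I move on to bond orders. Charges are IAO charges and bond orders are Wiberg bond orders in the IAO basis. I set the two carbon-oxygen bonds side by side: C5-O3 with a bond order of 0.24 at the transition state and C6-O3 with a bond order of 0.31. The carbon frame shows C1-C5 with a bond order of 1.26 and C6-C1 with a bond order of 1.51. C5-O3 has covered 25% of the way to its product bond order. C6-O3 has covered 67% of the way to its product bond order. On average the two forming and breaking bonds stand at 46% of their change in bond order. I note a synchronicity of 0.54 at the transition state. The blind forecast that the transition state would be central holds: the saddle point is central. Along the path the bonds change in one stage, and along the path C6-O3 changes before C5-O3.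

I check the charges next. The calculation has a charge of -0.54 e on O3 at the reactant end of the path, beside a charge of -0.84 e on O3 at the transition state. At the other end of the forming bond I read a charge of 0.13 e on C5 at the reactant end of the path, beside a charge of 0.28 e on C5 at the transition state.

I turn to energy now. What follows is electronic energy at B3LYP-D3(BJ)/def2-SVP in the gas phase wherever nothing else is named, with each barrier counted from the minimum at the reactant end of the path. The step as a whole comes out with a reaction energy of -0.8 kcal/mol in electronic energy between the minima at the two ends of the path at B3LYP-D3(BJ)/def2-SVP in the gas phase.

The last question is the height of the climb. One check gives a 61.0 kcal/mol barrier in electronic energy above the minimum at the reactant end of the path at M06-2X/def2-TZVP//B3LYP-D3(BJ)/def2-SVP in the gas phase. A second check gives a 57.2 kcal/mol barrier in electronic energy above the minimum at the reactant end of the path at ωB97M-V/def2-TZVP//B3LYP-D3(BJ)/def2-SVP in the gas phase. The reference value stands last: a 59.2 kcal/mol barrier in electronic energy above the minimum at the reactant end of the path at B3LYP-D3(BJ)/def2-SVP in the gas phase. The blind forecast of 36.0 kcal/mol for the barrier in electronic energy above the minimum at the reactant end of the path at B3LYP-D3(BJ)/def2-SVP in the gas phase was 23.2 kcal/mol too low.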